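Note to self, start from the drawing: `C/[CH:1]=[CH:7]/[CH:6]=[CH2:8].COC(=O)C[CH:5]=[O:2]>>COC(=O)C[C@H:5]1[C@H:1](C)[CH:7]=[CH:6][CH2:8][O:2]1`. C1 carries a methyl group and sits at one end of the diene unit; C8, at the other end, is a methylene end. C7 and C6 are the two inner carbons, each with one hydrogen. On the other molecule C5 is an aldehyde carbon, bonded to O2 and to a methylene group that leads on to a methyl ester. So the methyl group stands directly on a reacting atom, and the ester group stands one carbon away from one.

Now what has to change. C1-C5 forms and C8-O2 forms, so a ring of six atoms closes in the product: C5, C1, C7, C6, C8, O2. C5-O2 drops to a single bond, C1-C7 drops to a single bond, C6-C8 drops to a single bond, and C7-C6 rises to a double bond. The step drawn here, read from left to right, is a hetero-Diels-Alder reaction of a diene with a heterodienophile. The saddle point is the exo one, with the reacting atoms in a ring of six atoms.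

The saddle point and the minima on both sides were optimised at B3LYP-D3(BJ)/def2-SVP; every other level here is a single point on those geometries. How high is the saddle point, what does the whole step release or cost, and how far do those numbers differ from level to level?

The setting, unless another is named: electronic energy, B3LYP-D3(BJ)/def2-SVP, the gas phase, with a barrier measured from the separated molecules. For the saddle point, the calculation finds a barrier that comes to 18.4 kcal/mol in electronic energy above the separated molecules at B3LYP-D3(BJ)/def2-SVP in the gas phase. The step itself carries a reaction energy that comes to -26.7 kcal/mol in electronic energy between the separate, relaxed molecules of the two sides at B3LYP-D3(BJ)/def2-SVP in the gas phase.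

Now the basis set, with the functional kept and the geometries untouched. Single points on those geometries yield a barrier that comes to 23.7 kcal/mol in electronic energy above the separated molecules at B3LYP-D3(BJ)/def2-TZVP//B3LYP-D3(BJ)/def2-SVP in the gas phase. The step carries a reaction energy that comes to -18.7 kcal/mol in electronic energy between the separate, relaxed molecules of the two sides at B3LYP-D3(BJ)/def2-TZVP//B3LYP-D3(BJ)/def2-SVP in the gas phase. Going from B3LYP-D3(BJ)/def2-SVP to B3LYP-D3(BJ)/def2-TZVP//B3LYP-D3(BJ)/def2-SVP, in electronic energy in the gas phase, raises the barrier, counted from the separated molecules, by 5.3 kcal/mol.

Then the other functional, back on the basis set of the optimisation. Single points on the same geometries yield a barrier that comes to 16.9 kcal/mol in electronic energy above the separated molecules at PBE0-D3(BJ)/def2-SVP//B3LYP-D3(BJ)/def2-SVP in the gas phase. The step carries a reaction energy that comes to -34.7 kcal/mol in electronic energy between the separate, relaxed molecules of the two sides at PBE0-D3(BJ)/def2-SVP//B3LYP-D3(BJ)/def2-SVP in the gas phase. Going from B3LYP-D3(BJ)/def2-SVP to PBE0-D3(BJ)/def2-SVP//B3LYP-D3(BJ)/def2-SVP, in electronic energy in the gas phase, lowers the barrier, counted from the separated molecules, by 1.5 kcal/mol. Outside that comparison, ωB97M-V/def2-TZVP, which benchmarks usually find more accurate, gives this step a barrier of 25.4 kcal/mol and a reaction energy of -27.1 kcal/mol on the same geometries.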